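The drawing `C[Si](C)(C)CC[CH2:7][C:2](=O)[CH:9]=[N+:3]=[N-:5]>>C[Si](C)(C)CC[CH2:7][CH:9]=[C:2]=O.[N:3]#[N:5]` places a diazo group directly beside a carbonyl group, with a silyl-capped chain on the other side of that carbonyl.

The step drawn here, read from left to right, is a Wolff rearrangement.

What is the molecule on the left? It is an open-chain diazoketone with a trimethylsilyl group at one end. Three methylene groups stand in a row on the silicon atom, and C7 is the third of them. C7 is bonded to the carbonyl carbon C2, and C2 is bonded to C9, which bears one hydrogen. C9 is doubly bonded to N3, the nitrogen with the formal positive charge, and N3 is doubly bonded to N5, the nitrogen with the formal negative charge.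

What stands on the right? There are two separate molecules, both free of formal charges: a ketene that carries the silyl-capped chain, and dinitrogen, made up of N3 and N5.

Which bonds are gone, and which are new? C7-C2 breaks, and C9-N3 breaks. C7-C9 forms, so the chain stands on C9 in the ketene. C2-C9 rises to a double bond. N3-N5 is drawn double on the left and triple on the right.

Geometries, harmonic frequencies and energies are all computed at B3LYP-D3(BJ)/def2-SVP in the gas phase; both reaction energies are taken between the separate, relaxed molecules of the two sides, the reactant side's energy being taken off the product side's; throughout this class one molecule becomes two. This step's reaction energy is -22.2 kcal/mol in electronic energy and -24.4 kcal/mol with zero-point energy: a correction of -2.2 kcal/mol. Every vibration keeps some energy even at absolute zero, its zero-point energy; where one molecule splits, some of its vibrations turn into translation and rotation of the two parts, which takes from the product side's zero-point energy. Taking every class together, over 8,144 computed steps in which one molecule becomes two, none larger than 24 non-hydrogen atoms, the corrections centre on a median of -3.8 kcal/mol, with four in five between -5.0 kcal/mol and -2.4 kcal/mol; where no class is known, take 3.8 kcal/mol off the electronic reaction energy and keep a margin of 1.4 kcal/mol. In this class by itself 110 steps are counted: a median correction of -2.9 kcal/mol, with four in five from -3.0 kcal/mol to -2.7 kcal/mol; this step lies over that range. Knowing the class sharpens the estimate: take 2.9 kcal/mol off the electronic reaction energy of a further step to reach the one with zero-point energy, margin 0.2 kcal/mol (how far that range reaches from its median); what the margin covers is the correction's spread, not the error of a reaction energy. On this step, by the count of molecules alone, -22.2 kcal/mol less 3.8 kcal/mol gives -26.0 kcal/mol, 1.6 kcal/mol from the computed -24.4 kcal/mol: outside the count's margin of 1.4 kcal/mol. With the class known, -22.2 kcal/mol less 2.9 kcal/mol comes to -25.1 kcal/mol, which leaves 0.7 kcal/mol to the computed -24.4 kcal/mol, outside the class's margin of 0.2 kcal/mol; here the class's rule comes nearer. On the same geometries the more reliable ωB97M-V/def2-TZVP gives this step an electronic reaction energy of -32.3 kcal/mol.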